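What sits on the reacting atoms can be read from the drawing: `C/[N+:7]([CH2-:6])=[CH:8]/C#N.CO/[CH:2]=[CH:1]/C>>CO[C@@H:2]1[CH2:6][N:7](C)[C@@H:8](C#N)[C@H:1]1C`.

The step drawn here, read from left to right, is a 1,3-dipolar cycloaddition of an azomethine ylide to an alkene.

Which atoms of the ylide `[CH2-:6]/[N+:7](C)=[CH:8]\C#N` react? Its two ends are C6 and C8, joined through N7. C6 is a methylene end with the formal negative charge. C8 carries one hydrogen and a cyano group, and a double bond ties it to N7. N7 holds the formal positive charge and bears a methyl group.

Which atoms of the alkene `C/[CH:1]=[CH:2]/OC` react? They are the two carbons of its double bond, C1 and C2. C1 carries one hydrogen and a methyl group. C2 carries one hydrogen and a methoxy group. These two groups stand trans across C1-C2 as drawn.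

Which bonds change? C8-C1 forms, C6-C2 forms, and C1-C2 and N7-C8 each drop to a single bond.

What is new in the product `CO[C@@H:2]1[CH2:6][N:7](C)[C@@H:8](C#N)[C@H:1]1C`? It has a five-membered ring of C1, C2, C6, N7 and C8, and it carries no formal charges. C1, C2 and C8 are now stereocentres as drawn.

The two barriers are taken from the separated molecules; one level serves throughout, B3LYP-D3(BJ)/def2-SVP in the gas phase, for geometries and harmonic frequencies too; in this class two molecules meet at the saddle point.

The energy that vibrations keep at absolute zero, the zero-point energy, differs between starting point and saddle point: that difference is added to the electronic barrier.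

With zero-point energy the barrier of this step reads 4.4 kcal/mol, in electronic energy 3.4 kcal/mol: they differ by the correction, +1.0 kcal/mol.

The class is counted over 62 steps: their median correction is +1.6 kcal/mol, and four in five of them fall between +1.2 kcal/mol and +1.8 kcal/mol; the step told here lies under that range.

The rule to carry over: electronic barrier plus 1.6 kcal/mol gives the barrier with zero-point energy, within 0.4 kcal/mol for at least four in five counted steps.

Tried on this step: 3.4 kcal/mol and 1.6 kcal/mol add up to 5.0 kcal/mol; the calculation gives 4.4 kcal/mol: 0.6 kcal/mol off, outside the margin.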